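`O=C(c1ccc([C:5]#[N+:6][S-:4])cc1)C(F)(F)F.[CH:2]#[CH:8]`

The bonds to be made are C5-C2 and S4-C8, in the reaction `O=C(c1ccc([C:5]#[N+:6][S-:4])cc1)C(F)(F)F.[CH:2]#[CH:8]>>O=C(c1ccc(-[c:5]2[n:6][s:4][cH:8][cH:2]2)cc1)C(F)(F)F`. As drawn, from left to right, this step is a 1,3-dipolar cycloaddition of a nitrile sulfide to an alkyne.

Which atoms does each molecule bring? The nitrile sulfide brings the open chain of C5, N6 and S4. C5 is joined to N6 by a triple bond, and N6 is joined to S4 by a single bond. As drawn, N6 bears a formal positive charge and S4 a formal negative charge. The alkyne is ethyne. It brings C2 and C8, joined by a triple bond, and each of these carbons bears one hydrogen.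

What stands on the reacting atoms beyond that? C5 carries a benzene ring. That ring has a second substituent at the para position, a trifluoroacetyl group, which is a ketone carbonyl with a trifluoromethyl group on its far side. S4 carries no further group.

Which ends meet? C5 of the chain meets C2 of the ethyne, and S4 meets C8. The two ends of ethyne are drawn alike, so this pairing gives one product as drawn.

What becomes of the two triple bonds? C5-N6 is drawn as a triple bond on the left and as a ring bond on the right, and the same goes for C2-C8. The step breaks neither of them outright.

What is new in the product? A five-membered ring of C5, N6, S4, C8 and C2 has closed, and the formal charges are gone. C5 now bears the benzene ring as its substituent on that ring, and C2 and C8 each retain their hydrogen.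

Gas phase, electronic energies, barriers from the separated molecules; the geometries come from B3LYP-D3(BJ)/def2-SVP. This step's barrier reads 12.0 kcal/mol at B3LYP/def2-SVP and 6.2 kcal/mol at B3LYP-D3(BJ)/def2-SVP, a move by -5.8 kcal/mol. That move has a median of -8.1 kcal/mol in its class (298 steps computed alike) and runs from -10.0 kcal/mol to -6.1 kcal/mol in eight of ten: this step lies over the upper end of that span. In eight of ten or more of these steps the class's median, added to the barrier at B3LYP/def2-SVP, gave the barrier at B3LYP-D3(BJ)/def2-SVP to within 2.0 kcal/mol: on a next step of the class computed alike allow for that much. On this step itself 12.0 kcal/mol with the median added gives 3.9 kcal/mol, 2.3 kcal/mol from the 6.2 kcal/mol at B3LYP-D3(BJ)/def2-SVP: outside that allowance.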